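`COC(=O)[C:10]1=[C:4](OC(C)=O)[C@H:6]2[CH:8]=[CH:3][C@@H:9]1[CH2:5][CH2:7]2`

How far does the barrier for this loss of ethene move between two kinds of calculation, and what do I allow for on the next step of its kind?

Let us begin with what the drawing shows: the reactant carries a methyl ester group on C10 and an acetoxy group on C4, and these two carbons share a double bond. The reaction as drawn is `COC(=O)[C:10]1=[C:4](OC(C)=O)[C@H:6]2[CH:8]=[CH:3][C@@H:9]1[CH2:5][CH2:7]2>>COC(=O)[c:10]1[c:4](OC(C)=O)[cH:6][cH:8][cH:3][cH:9]1.[CH2:5]=[CH2:7]`. As drawn, from left to right, this step is a retro-Diels-Alder loss of an alkene from a bicyclooctadiene to an arene.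

The reactant has two bridgehead carbons, C6 and C9, each bearing one hydrogen, and three two-carbon bridges join them. One bridge is the substituted alkene: C4 is bonded to C6, and C10 is bonded to C9. The ester group therefore stands next to bridgehead C9, and the acetoxy group next to bridgehead C6. Another bridge is the alkene of C8 and C3, with C8 on C6 and C3 on C9, and each of these two carbons bears one hydrogen. The third bridge is saturated: two methylene groups, C5 on C9 and C7 on C6.

The step breaks two bonds, C6-C7 and C9-C5, the links that tie the methylene bridge to the bridgeheads. C5-C7 rises to a double bond, and those two carbons leave as ethene. C6-C4, C6-C8, C10-C9 and C9-C3, drawn as single bonds in the reactant, gain double-bond character. C4-C10 and C3-C8, drawn as double bonds, become bonds of the new benzene ring, which carries the ester and acetoxy groups on neighbouring carbons.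

Geometries from B3LYP-D3(BJ)/def2-SVP; on them electronic energies in the gas phase, barriers from the reactant at its lowest located minimum. The barrier of this step: 30.4 kcal/mol at B3LYP/def2-SVP; 28.7 kcal/mol at B3LYP-D3(BJ)/def2-SVP; the move, -1.7 kcal/mol. The 78 steps of its class computed alike show -1.0 kcal/mol in the median for that change, eight of ten between -1.5 kcal/mol and -0.8 kcal/mol: this step lies under the lower end of that span. In eight of ten or more of these steps the class's median, added to the barrier at B3LYP/def2-SVP, gave the barrier at B3LYP-D3(BJ)/def2-SVP to within 0.5 kcal/mol: on a next step of the class computed alike allow for that much. On this step itself 30.4 kcal/mol with the median added gives 29.4 kcal/mol, 0.7 kcal/mol from the 28.7 kcal/mol at B3LYP-D3(BJ)/def2-SVP: outside that allowance.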